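A: The step as drawn is `COC(OC)[C-:6]([C:5](C)=[CH2:4])[N+:7](C)=[CH2:1]>>COC(OC)[C:6]1=[C:5](C)[CH2:4][CH2:1][N:7]1C`. The two methylene ends are C1 and C4. C1 sits on N7, which bears a methyl group and the formal positive charge. C4 sits on C5, which bears a methyl group as well.

B: What stands between those two branches?

A: C6, joined to both C5 and N7. It holds the formal negative charge and carries a dimethoxymethyl group.

B: Which bonds have to change?

A: C1-C4 is the new bond. C6-C5 rises to a double bond, N7-C1 drops to a single bond, and C5-C4 drops to a single bond. N7, C1, C4, C5 and C6 then make up a ring of five atoms, and the product as drawn carries no formal charge.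

B: Give me the name of the step.

A: As drawn, from left to right, this step is a 1,5-electrocyclisation of a C-vinyl azomethine ylide.

B: Then the open questions. How high is the saddle point? From which starting point is that height counted? And what becomes of the number when the level changes on the same structures?

A: Let me fix the terms: unless something else is named, an energy here is an electronic energy at ωB97M-V/def2-TZVP on geometries from B3LYP-D3(BJ)/def2-SVP in the gas phase and a barrier is counted from the reactant at its lowest located minimum. The step faces a barrier of 7.1 kcal/mol above the reactant at its lowest located minimum, in electronic energy at ωB97M-V/def2-TZVP//B3LYP-D3(BJ)/def2-SVP in the gas phase.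

B: Does the same saddle point carry a second count?

A: It does. The path has its own end on the reactant side, a minimum in its own right. For the same saddle point, the calculation gives a barrier of 6.2 kcal/mol above the minimum at the reactant end of the path, in electronic energy at ωB97M-V/def2-TZVP//B3LYP-D3(BJ)/def2-SVP in the gas phase.

B: Now the level. The geometries stay and the energy method changes. What comes out?

A: Level after level on the same structures (the saddle point and the minima on both sides, from B3LYP-D3(BJ)/def2-SVP), the barrier in electronic energy above the reactant at its lowest located minimum in the gas phase reads 7.5 kcal/mol at B3LYP-D3(BJ)/def2-SVP, 7.5 kcal/mol at B3LYP/6-31G(d), 7.5 kcal/mol at M06-2X/6-31G(d) and 7.1 kcal/mol at ωB97M-V/def2-TZVP.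

B: Take the geometry's own level as the reference. What is the shift?

A: From B3LYP-D3(BJ)/def2-SVP to B3LYP/6-31G(d)//B3LYP-D3(BJ)/def2-SVP the barrier, counted from the reactant at its lowest located minimum, moves by 0.0 kcal/mol: the two values count as about the same; both barriers are in electronic energy in the gas phase. Next in the row, from B3LYP-D3(BJ)/def2-SVP to M06-2X/6-31G(d)//B3LYP-D3(BJ)/def2-SVP the barrier, counted from the reactant at its lowest located minimum, moves by 0.0 kcal/mol: the two values count as about the same; both barriers are in electronic energy in the gas phase.

B: Where does the step lead?

A: To `COC(OC)C1=C(C)CCN1C`. The step has a -44.5 kcal/mol reaction energy between the minima at the two ends of the path, in electronic energy at B3LYP-D3(BJ)/def2-SVP in the gas phase. The calculation finds a -50.6 kcal/mol reaction energy between the minima at the two ends of the path, in electronic energy at ωB97M-V/def2-TZVP//B3LYP-D3(BJ)/def2-SVP in the gas phase.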